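Which atoms belong to the ring in which the bonds change? The structures have to say that before anything else: `COC(=O)C[N+:5](=[CH2:7])[O-:3].COC[C:9]#[C:2]C>>COC[C:9]1=[C:2](C)[CH2:7][N:5](CC(=O)OC)[O:3]1`. The step drawn here, read from left to right, is a 1,3-dipolar cycloaddition of a nitrone to an alkyne. In the nitrone, N5 carries O3, the methylene carbon C7 and a second methylene group that bears the ester group. In the alkyne, C9 bears the methoxymethyl group and C2 the methyl group. Set the two sides next to each other: C7-C2 forms, O3-C9 forms, and C7-N5 drops to a single bond. C2-C9 is drawn triple on the left and double on the right. At the saddle point the reacting atoms form a ring of five atoms: C7, N5, O3, C9 and C2.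

Where was that saddle point found? It and the minima on both sides were optimised at B3LYP-D3(BJ)/def2-SVP, in gas phase. Every other level named below is a single point on those optimised structures. A sceptic now has three things to ask. How high is the barrier at each level? What reaction energy does each level assign? And what separates each level from the one that supplied the structures?

Unless something else is named, barriers are counted from the separated molecules and given in electronic energy, in the gas phase, at B3LYP-D3(BJ)/def2-SVP. The level of the optimisation puts the climb at a 2.7 kcal/mol barrier at B3LYP-D3(BJ)/def2-SVP in the gas phase, in electronic energy, above the separated molecules. The first single point yields a 13.2 kcal/mol barrier at B3LYP/6-31G(d)//B3LYP-D3(BJ)/def2-SVP in the gas phase, in electronic energy, above the separated molecules. The second yields a 2.4 kcal/mol barrier at PBE0-D3(BJ)/def2-SVP//B3LYP-D3(BJ)/def2-SVP in the gas phase, in electronic energy, above the separated molecules. Then comes an 8.5 kcal/mol barrier at M06-2X/6-311+G(d,p)//B3LYP-D3(BJ)/def2-SVP in the gas phase, in electronic energy, above the separated molecules. The last of them brings a 12.5 kcal/mol barrier at ωB97X-D/def2-TZVP//B3LYP-D3(BJ)/def2-SVP in the gas phase, in electronic energy, above the separated molecules.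

What separates the two ends of the path, the relaxed reactants and the relaxed ring product? The level of the optimisation assigns the step a -54.5 kcal/mol reaction energy at B3LYP-D3(BJ)/def2-SVP in the gas phase, in electronic energy, between the separate, relaxed molecules of the two sides. The first single point assigns a -46.0 kcal/mol reaction energy at B3LYP/6-31G(d)//B3LYP-D3(BJ)/def2-SVP in the gas phase, in electronic energy, between the separate, relaxed molecules of the two sides. The second assigns a -61.5 kcal/mol reaction energy at PBE0-D3(BJ)/def2-SVP//B3LYP-D3(BJ)/def2-SVP in the gas phase, in electronic energy, between the separate, relaxed molecules of the two sides. Next stands a -53.4 kcal/mol reaction energy at M06-2X/6-311+G(d,p)//B3LYP-D3(BJ)/def2-SVP in the gas phase, in electronic energy, between the separate, relaxed molecules of the two sides. The last entry is a -50.8 kcal/mol reaction energy at ωB97X-D/def2-TZVP//B3LYP-D3(BJ)/def2-SVP in the gas phase, in electronic energy, between the separate, relaxed molecules of the two sides.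

That leaves the third question, asked of the barrier alone and level by level, in the order already used. To begin, set against B3LYP-D3(BJ)/def2-SVP, B3LYP/6-31G(d)//B3LYP-D3(BJ)/def2-SVP raises the barrier, counted from the separated molecules, by 10.5 kcal/mol; both barriers are in electronic energy in the gas phase. Turning to the second single point, set against B3LYP-D3(BJ)/def2-SVP, PBE0-D3(BJ)/def2-SVP//B3LYP-D3(BJ)/def2-SVP moves the barrier, counted from the separated molecules, by 0.3 kcal/mol: the two values count as about the same; both barriers are in electronic energy in the gas phase. For the third, set against B3LYP-D3(BJ)/def2-SVP, M06-2X/6-311+G(d,p)//B3LYP-D3(BJ)/def2-SVP raises the barrier, counted from the separated molecules, by 5.8 kcal/mol; both barriers are in electronic energy in the gas phase. Finally, set against B3LYP-D3(BJ)/def2-SVP, ωB97X-D/def2-TZVP//B3LYP-D3(BJ)/def2-SVP raises the barrier, counted from the separated molecules, by 9.8 kcal/mol; both barriers are in electronic energy in the gas phase.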